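Bonds first, on this step: `[Pd+:2]<-1([CH2:1][CH2:4]c2c[nH]c(c2)C(=O)NCCC(c2cnc([nH]2)N)=O)<-[P:5](CC[P:6]1(C(C)C)C(C)C)(C(C)C)C(C)C>>[PdH+:2]<-1<-2(<-[CH2:1]=[CH:4]2c2c[nH]c(c2)C(NCCC(c2[nH]c(N)nc2)=O)=O)<-[P:6](C(C)C)(C(C)C)CC[P:5]1(C(C)C)C(C)C` By the drawing, Pd2-H4 forms, and C4-H4 breaks; C4 joins Pd2 as part of the bound alkene. The change drawn is a beta-hydride elimination at cationic palladium. In the starting complex Pd2 holds bis(diisopropylphosphino)ethane. At the start H4 and C4 are held by Pd2 in an agostic contact, which the drawing does not show. The source of both energies and geometries is OrbMol v2, which is a neural network potential. The whole carries a single positive charge, and the counterion was left out. C1 is the end carbon of the chain, bonded to Pd2 and to C4, and it stays on the metal through the whole step. C4 bears a pyrrole ring through a ring carbon, and the ring nitrogen keeps its hydrogen. Next to that nitrogen the ring holds an amide, and from the amide nitrogen a chain runs to a ketone and on to an aminoimidazole ring. One bookkeeping line for the metal: on Pd2, C1 lies opposite P5 at the start and the former H4 opposite P6 at the end; rearranged forms were not examined.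

A blind forecast came first, made from the structures, the kind of step and a remark on the starting form, with no number in hand. The forecaster read the start as already far along the path, with H4 resting on the cationic metal, and saw little left to do beyond sliding H4 onto palladium while C4 swung in, which pointed to a small barrier. It reasoned that the electron-donating diphosphine would help support the hydride, yet a hydride opposite phosphorus looked unfavourable, and this put the end somewhat above the start. The electron-rich pyrrole ring on C4, joined to the forming alkene and able to support positive character at C4, was taken to ease both the saddle point and the end a little. The distant tail was assumed to stay out of the way and not fold back. With the end uphill, the forecaster placed the saddle point late, near the hydride-alkene form, with Pd2-H4 almost a full bond and C4-H4 substantially broken.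

Now the calculation, starting with the atoms that carry the change. C4-H4 runs from 1.21 Å before the step to 1.66 Å at the saddle point, and the verdict: the guess for C4-H4 at the saddle, 1.52 Å, came out 0.14 Å too short. Pd2-H4 is 1.60 Å in the transition state and 1.57 Å after the step; for Pd2-H4 in the transition structure the forecast was 1.62 Å, 0.02 Å too long. Before the step Pd2-C4 is 2.32 Å, at the transition state 2.29 Å. The carbon pair that becomes the alkene comes next. C1-C4 passes from 1.49 Å before the step to 1.41 Å in the transition structure and to 1.36 Å after the step. Pd2-C1 moves from 2.05 Å through 2.14 Å at the transition state to 2.32 Å. Then the phosphorus atoms on the metal. Pd2-P5 goes from 2.35 Å before the step to 2.30 Å at the saddle point and to 2.24 Å after the step, and Pd2-P6 goes from 2.26 Å through 2.33 Å at the saddle to 2.37 Å.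

On to the energies. OrbMol v2 imitates ωB97M-V/def2-TZVPD; a small network taught at that level on similar steps corrected the electronic energies. Zero-point energy is missing from the electronic energies, while a hydrogen moves in this step. Counting starts at the starting form, with gas-phase electronic energy, unless noted. The calculation shows a 2.2 kcal/mol barrier in electronic energy. The barrier belongs to one initial conformer. For the barrier in electronic energy the forecast was 5.0 kcal/mol, 2.8 kcal/mol too high. The step ends 2.7 kcal/mol below its start in electronic energy. On end minus start in electronic energy the forecaster gave 3.0 kcal/mol, which is 5.7 kcal/mol too high. On the other scale sits 1.9 kcal/mol as the free energy of activation at 298 K and one atmosphere (low modes treated after Grimme). Thermal terms come from the uncorrected potential. The free energy of the step at 298 K comes to -2.5 kcal/mol. One barrier of the step, forward or back, is near the error of the method. Only this step of the cycle was calculated.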